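In `C[c:5]1[n:8][n:6][cH:1][n:10][n:7]1.CO[C:9]#[C:11]C>>CO[C:9]1=[C:11](C)[C@:5]2(C)[N:8]=[N:6][C@H:1]1[N:10]=[N:7]2` a methyl group sits on ring carbon C5 and a hydrogen on ring carbon C1, while on the alkyne C9 carries a methoxy group and C11 carries a methyl group. The step drawn here, read from left to right, is a Diels-Alder reaction of an azine with an alkyne. The first molecule on the left, `C[c:5]1[n:8][n:6][cH:1][n:10][n:7]1`, is a six-membered ring of four nitrogens and two carbons; C5 and C1 are those carbons, with N8 and N6 between them on one side and N7 and N10 on the other. The second, `C[C:11]#[C:9]OC`, is an open chain built around the C11-C9 triple bond, with the methoxy oxygen bonded to C9. The right side holds a single molecule, `CO[C:9]1=[C:11](C)[C@:5]2(C)[N:8]=[N:6][C@H:1]1[N:10]=[N:7]2`, with C5 and C1 as bridgeheads joined by three bridges of two atoms each: C11 and C9, N8 and N6, N7 and N10. Two bonds form, C5-C11 and C1-C9, and each links the alkyne to the ring. No pair of atoms loses its bond altogether. C11-C9 is a triple bond on the left and a double bond on the right. C5-N7, C5-N8, N10-C1 and N6-C1 each drops to a single bond, and N7-N10 and N8-N6 each rises to a double bond. By reaction energy is meant the difference between the separate, relaxed molecules of the two sides; one set of geometries, optimised at B3LYP-D3(BJ)/def2-SVP, serves both levels; all energies are electronic energies in the gas phase. For this step the calculation gives a reaction energy of -40.2 kcal/mol at M06-2X/def2-TZVP and of -44.5 kcal/mol at ωB97M-V/def2-TZVP; that is a shift of -4.3 kcal/mol. Among the 182 steps counted for this class, the shift has its median at -3.1 kcal/mol; -4.0 kcal/mol to -2.2 kcal/mol holds eight of ten; this step, one of those counted, lies under that span. On a further step of the class, take 3.1 kcal/mol off the value at M06-2X/def2-TZVP, and the result estimates that step's reaction energy at ωB97M-V/def2-TZVP; 0.9 kcal/mol is the margin, that span's farthest reach from its median; such a margin covers the move from one level to the other and says nothing of the error left at the second. For this step the rule yields -40.2 kcal/mol less 3.1 kcal/mol, that is -43.3 kcal/mol; the value computed at ωB97M-V/def2-TZVP is -44.5 kcal/mol; the difference, 1.2 kcal/mol, is outside the margin; without the median shift the two values lie 4.3 kcal/mol apart.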